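What sits on the reacting atoms? The reaction as drawn is `OC1c2c(S(=O)(N([CH3:4])C=1c1c[nH]c3ccccc31)=O)cccc2.c12c(cccc1)C([N:5]([O:6])C2=O)=O>>[CH2:4]N1S(=O)(=O)c2ccccc2C(O)=C1c1c2ccccc2[nH]c1.[OH:6][N:5]1C(=O)c2c(cccc2)C1=O`. C4 is the methyl carbon on the ring nitrogen, and that nitrogen also carries the sulfonyl group and the ring carbon bearing the indole. H4 is one of the hydrogens on C4. O6 is the radical oxygen on N5, and N5 stands between two carbonyl groups.

Which bonds have to change? C4-H4 breaks and H4-O6 forms.

The drawing shows a hydrogen atom transfer to the phthalimide N-oxyl radical.

What could be judged before any calculation? The forecaster saw the structures, the bonds that change, the method and what was asked, and no number. The forecaster reasoned that the new oxygen-hydrogen bond would be rather weak for a hydroxyl bond. It thought the carbon-hydrogen bond would be moderately activated. It reasoned that the lone pair on the neighbouring nitrogen would be largely drawn into the sulfonyl group and the ring double bond. It thought the radical at C4 would therefore get less help than next to an ordinary amine. The forecaster expected polar effects to help a little, with the indole-enol framework donating some charge into the electrophilic oxygen radical. It expected some binding between the partners to be lost at the transition state, and that loss should raise the apparent barrier. The forecaster judged the barrier from the balance of these effects. It pictured a somewhat late transition state, with the hydrogen slightly nearer the oxygen.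

What does each bond measure when intact? The calculation shows C4-H4 at 1.09 Å in the path's first minimum and H4-O6 measuring 0.98 Å at the path's product end.

And at the transition state itself? The optimised structure has 1.23 Å for H4-O6 and 1.31 Å for C4-H4 at the saddle. For the bond to oxygen, the guess of 1.21 Å for H4-O6 is 0.02 Å shorter than the calculated value. The guess of 1.31 Å for C4-H4 is exactly the calculated value.

What of N5-O6, the bond beside the reacting oxygen? The computed structures have N5-O6 of length 1.25 Å at the start of the path, N5-O6 measuring 1.33 Å at the saddle and N5-O6 measuring 1.36 Å at the product end.

How high is the step? The measure is gas-phase electronic energy, from the partners' complex. The neural network potential OrbMol v2 supplied both geometries and energies. The potential imitates ωB97M-V with def2-TZVPD. The electronic energies were corrected by a small network trained on like steps at the potential's target DFT level. The climb comes out as a barrier of 22.8 kcal/mol. On that height, the blind guess of 15.0 kcal/mol for the barrier lies 7.8 kcal/mol under the calculated value. A single conformer and arrangement of the partners was followed, and a lower one is not ruled out.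

One question remains: where does the step finish? The energy balance of the step is a 13.4 kcal/mol reaction energy between the path's two minima, where the products stay together as one complex. Electronic energies contain no zero-point energy, while a hydrogen moves in this step.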